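Before any energy, what can the drawings themselves tell? Here is the reaction of the tert-butoxy member: `CC(C)(C)Oc1ccc[c:3]([N:9]=[N+:7]=[N-:8])[n:4]1>>CC(C)(C)Oc1ccc[c:3]2[n:9][n:7][n:8][n:4]12`. The 3-furyl member starts from `c1cc(-c2ccoc2)[n:4][c:3]([N:9]=[N+:7]=[N-:8])c1`. Each molecule is a pyridine ring with an azide group on C3, and C3 is bonded to the ring nitrogen N4. One bond is drawn as new, N4-N8, and it closes a ring through C3, N9 and N7: the end nitrogen of the azide group becomes bonded to the ring nitrogen.

The two molecules differ in one group. It stands on the ring carbon on the other side of N4: a tert-butoxy group, held through its oxygen, in one member, and a 3-furyl group, held through one of its ring carbons, in the other. This group sits on neither C3 nor N4, and on no atom of the azide group. Its carbon is next to N4, an atom that gains a bond.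

What has to be known? Does a change one atom away from N4 reach the barrier at all, and in which direction? How long is the forming bond in each transition state? Where on the path does each transition state stand? Where does each step end?

One convention comes in here: what follows is electronic energy at ωB97M-V/def2-TZVP on geometries from B3LYP-D3(BJ)/def2-SVP in the gas phase, with each barrier counted from the reactant at its lowest located minimum, wherever nothing else is named. On the barrier, going from the 3-furyl member to the tert-butoxy member raises the barrier in electronic energy above the reactant at its lowest located minimum at ωB97M-V/def2-TZVP//B3LYP-D3(BJ)/def2-SVP in the gas phase by 5.0 kcal/mol, from 19.5 kcal/mol to 24.5 kcal/mol. A sceptic asks at once whether that result belongs to one level alone. With the level used for the geometries, the calculation has it that the barrier in electronic energy above the reactant at its lowest located minimum at B3LYP-D3(BJ)/def2-SVP in the gas phase for the 3-furyl member, 19.6 kcal/mol, is lower than that for the tert-butoxy member, 25.1 kcal/mol.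

A barrier is one number, and the structures behind it still have to be looked at. The changed group stands next to N4. The bond to ask about is N4-N8. In the optimised structures, N4-N8 at the transition state of the tert-butoxy member, 1.89 Å, is shorter than that bond at the transition state of the 3-furyl member, 2.00 Å.

A length by itself places neither saddle point on the path; that takes a measure of how far the bonds have changed. Here, by bond order is meant the Wiberg bond order in the IAO basis, at B3LYP-D3(BJ)/def2-SVP. For one member, the transition state of the 3-furyl member is early; for the other, the transition state of the tert-butoxy member is central.

Where does each step end, once the new ring is in place? With the ring closed, the reaction energy in electronic energy between the reactant and the product, each at its lowest located minimum at ωB97M-V/def2-TZVP//B3LYP-D3(BJ)/def2-SVP in the gas phase for the tert-butoxy member, 2.8 kcal/mol, is higher than that for the 3-furyl member, -4.7 kcal/mol.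

One question remains. Which way does the N4-N8 distance at the transition state go with the barrier here?

In this pair the lower barrier in electronic energy above the reactant at its lowest located minimum at ωB97M-V/def2-TZVP//B3LYP-D3(BJ)/def2-SVP in the gas phase goes with the longer N4-N8 distance at the transition state.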